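Four paths leave from the same two molecules, the diene `O=[N+]([O-])/[CH:8]=[CH:5]/[CH:3]=[CH2:2]` and the dienophile `C/[CH:9]=[CH:1]/C=O`. C2 and C8 are the ends of the diene, and the nitro group stands on C8. C1 and C9 are the carbons of the dienophile's double bond; the formyl group stands on C1 and the methyl group on C9. Each end of the diene has to bond to one carbon of the dienophile, and that can be done in two ways.

One way is the meta pairing: `O=[N+]([O-])/[CH:8]=[CH:5]/[CH:3]=[CH2:2].C/[CH:9]=[CH:1]/C=O>>C[C@H:9]1[C@@H:8]([N+](=O)[O-])[CH:5]=[CH:3][CH2:2][C@@H:1]1C=O`. C2-C1 and C8-C9 form. The nitro group then stands on the ring carbon neighbouring the one with the methyl group. The other way is the ortho pairing: `O=[N+]([O-])/[CH:8]=[CH:5]/[CH:3]=[CH2:2].C/[CH:9]=[CH:1]/C=O>>C[C@@H:9]1[CH2:2][CH:3]=[CH:5][C@@H:8]([N+](=O)[O-])[C@H:1]1C=O`. C2-C9 and C8-C1 form. There the nitro group and the formyl group stand on neighbouring ring carbons. Either pairing closes a six-membered ring: C3-C5 rises to a double bond, and C2-C3, C5-C8 and C1-C9 drop to single bonds.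

The bonds alone do not settle the names. Each pairing comes in two forms, endo where the formyl group points towards the diene's two inner carbons and exo where it points away from them. The same bonds form in both, and the drawn products differ in their stereocentres: the exo meta path leads to `C[C@@H]1[C@@H](C=O)CC=C[C@@H]1[N+](=O)[O-]`, the endo meta path to `C[C@H]1[C@H]([N+](=O)[O-])C=CC[C@@H]1C=O`, the endo ortho path to `C[C@@H]1CC=C[C@@H]([N+](=O)[O-])[C@H]1C=O` and the exo ortho path to `C[C@H]1CC=C[C@@H]([N+](=O)[O-])[C@@H]1C=O`. Which of the four has the lowest barrier, and by how much? How far have the new bonds come at each transition state, and do the two bonds of a path come along evenly?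

Now the transition states. At each of them the reacting atoms form a ring of six atoms, and the formyl group is s-cis: its oxygen lies on the same side of its bond to C1 as the double bond C1-C9. Charges are IAO charges and bond orders are Wiberg bond orders in the IAO basis, at B3LYP-D3(BJ)/def2-SVP. In the meta pairing, on average the two forming bonds stand at 36% of their change in bond order at the transition state of the exo meta path, and on average the two forming bonds stand at 36% of their change in bond order at the transition state of the endo meta path. In the ortho pairing, on average the two forming bonds stand at 35% of their change in bond order at the transition state of the endo ortho path, and on average the two forming bonds stand at 35% of their change in bond order at the transition state of the exo ortho path. Where on the path does that leave the saddle points? The transition state is early in all four paths.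

The charges on the dienophile's two reacting carbons set the paths side by side. The calculation has -0.20 e on C1 at the transition state of the exo meta path beside -0.06 e on C9. The next pair is -0.19 e on C1 at the transition state of the endo meta path beside -0.07 e on C9. In the ortho pairing come -0.17 e on C1 at the transition state of the endo ortho path beside -0.08 e on C9. The last pair is -0.18 e on C1 at the transition state of the exo ortho path beside -0.07 e on C9.

How high are the four barriers? Here the level is ωB97M-V/def2-TZVP//B3LYP-D3(BJ)/def2-SVP in the gas phase, energies are told in electronic energy and a barrier is measured from the separated molecules, save where something else is named. In rising order of the barrier in electronic energy above the separated molecules at ωB97M-V/def2-TZVP//B3LYP-D3(BJ)/def2-SVP in the gas phase: the endo ortho path, 18.2 kcal/mol, and the exo meta path, 18.5 kcal/mol, and the endo meta path, 18.6 kcal/mol, and the exo ortho path, 18.9 kcal/mol, about the same. The four paths show a range of 0.7 kcal/mol between the lowest and the highest value of the barrier in electronic energy above the separated molecules at ωB97M-V/def2-TZVP//B3LYP-D3(BJ)/def2-SVP in the gas phase in the series. Does any one path stand clear of its nearest rival? The barrier in electronic energy above the separated molecules at ωB97M-V/def2-TZVP//B3LYP-D3(BJ)/def2-SVP in the gas phase of the endo ortho path and that of the exo meta path lie 0.3 kcal/mol apart, which counts as about the same. The endo ortho path and the exo meta path lie too close to name a winner.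

Where do the paths end? The meta pairing comes to a reaction energy of -43.2 kcal/mol in electronic energy between the separate, relaxed molecules of the two sides at ωB97M-V/def2-TZVP//B3LYP-D3(BJ)/def2-SVP in the gas phase on the exo meta path. Beside it stands a reaction energy of -42.5 kcal/mol in electronic energy between the separate, relaxed molecules of the two sides at ωB97M-V/def2-TZVP//B3LYP-D3(BJ)/def2-SVP in the gas phase on the endo meta path. The ortho pairing comes to a reaction energy of -42.0 kcal/mol in electronic energy between the separate, relaxed molecules of the two sides at ωB97M-V/def2-TZVP//B3LYP-D3(BJ)/def2-SVP in the gas phase on the endo ortho path. Beside that stands a reaction energy of -43.3 kcal/mol in electronic energy between the separate, relaxed molecules of the two sides at ωB97M-V/def2-TZVP//B3LYP-D3(BJ)/def2-SVP in the gas phase on the exo ortho path.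

Back at the saddle points, how evenly do the two new bonds of each path come along? In rising order of the synchronicity at the transition state: the endo ortho path, 0.67; the exo ortho path, 0.74; the exo meta path, 0.89, and the endo meta path, 0.90, about the same. For the ortho pairing, which of the two new bonds has come further? C2-C9 is further along than C8-C1 at the transition state of the exo ortho path, and at the transition state of the endo ortho path, C8-C1 is less advanced than C2-C9.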